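`[H]/N=[C:2](/[O:5][C:8](C)=O)[C:4](N)=O`

As drawn, the carbon C2 bears three groups: an imine nitrogen with its hydrogen, the ester oxygen O5, and the amide carbon C4. Beyond O5 stands C8, the carbonyl carbon of an acetyl group, which carries a methyl group and a doubly bonded oxygen; C4 carries its own carbonyl oxygen and an amino group. The step is written as `[H]/N=[C:2](/[O:5][C:8](C)=O)[C:4](N)=O>>C[C:8](=O)[C:4](N)=O.N=[C:2]=[O:5]`. A carbon-carbon bond forms, a carbon-carbon bond breaks, a carbon-oxygen bond breaks and a carbon-oxygen single bond becomes a double bond: this pattern the step shares with the other members of its class, steps that start from one molecule, all from two public data sets, all recomputed at one level. Membership goes by the changing bonds and by which of them share an atom, not by what else the molecule bears; the largest member has 10 non-hydrogen atoms. One molecule stands left of the arrow and two stand right of it: the reactant `[H]/N=[C:2](/[O:5][C:8](C)=O)[C:4](N)=O` gives `C[C:8](=O)[C:4](N)=O` and `N=[C:2]=[O:5]`. The acetyl carbon and the amide carbon share no bond in the reactant; C8-C4 forms between them. C2-C4 breaks, which parts the amide carbon from the imine carbon. C8-O5 breaks, which parts the acetyl group from the ester oxygen. C2-O5 rises to a double bond. The reacting atoms C2, O5, C8 and C4 make up a ring of four atoms at the saddle point. New on the right are a ketone carbon C8 bonded directly to the amide carbon C4, and a carbon C2 that bears two double bonds, to its nitrogen and to O5, in isocyanic acid. Both barriers count from the minimum at the reactant end of the path, at B3LYP-D3(BJ)/def2-SVP, with geometries and harmonic frequencies of that level, as an ideal gas at 298.15 K and 1 atm; in this class one molecule passes through the saddle point. Zero-point energy, thermal enthalpy and entropy all change on the way up; the first two changes, and minus the temperature times the third, make the electronic barrier a free energy of activation. A correction of -2.7 kcal/mol leads from this step's barrier of 66.0 kcal/mol in electronic energy to 63.3 kcal/mol in free energy. 101 of this class's steps give a median correction of -2.6 kcal/mol; their middle four fifths span -4.7 kcal/mol to -1.3 kcal/mol; the step told here lies inside that range. To estimate a further step of this class, take 2.6 kcal/mol off its electronic barrier and expect to be within 2.1 kcal/mol, as for at least four in five counted steps. Checked on this step itself: 63.4 kcal/mol from the rule, 63.3 kcal/mol from the calculation, a distance of 0.1 kcal/mol, inside the margin.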